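`Cl[CH2:3]/[CH:9]=[CH:6]\[CH:5]=[CH2:1]>>Cl/[CH:3]=[CH:9]/[CH:6]=[CH:5]\[CH3:1]`

`c1ccc([CH2:3]/[CH:9]=[CH:6]\[CH:5]=[CH2:1])cc1>>c1ccc(/[CH:3]=[CH:9]/[CH:6]=[CH:5]\[CH3:1])cc1`

Taken from left to right as drawn, the one reaction is a [1,5]-sigmatropic hydrogen shift and so is the other.

The chloro member and the phenyl member are built on the same chain of five carbons, running from C1 through C5, C6 and C9 to C3. On the left-hand side of each, the chain starts with a methylene end at C1, C5-C1 and C9-C6 are double bonds, and C3 is a saturated carbon holding two hydrogens, one of them H3, and the group. On the right-hand side of each, C1 is a methyl carbon and C3 holds one hydrogen and the group. The same bonds change in both members. H3-C1 forms and H3-C3 breaks. C3-C9 rises to a double bond and C6-C5 rises to a double bond. C9-C6 drops to a single bond and C5-C1 drops to a single bond. The one thing changed from member to member is the group on C3: a chlorine atom in the chloro member, a phenyl ring in the phenyl member. That group is bonded directly to C3, an atom whose bonds change, on both sides of each reaction: on the left-hand side it shares its carbon with H3, on the right-hand side its carbon is the double-bonded end of the chain.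

Neither the kind of energy nor the level changes: each number is an electronic reaction energy at B3LYP-D3(BJ)/def2-SVP; for both members the reaction energy is taken between the reactant and the product, each at its lowest located minimum, right-hand side less left-hand side; the structures of reactants and products were optimised once, in the gas phase, and both media use them; which member has the lower, that is the more negative, reaction energy is said only for differences above 1.0 kcal/mol.

For the reaction energy in the gas phase the calculation returns -3.3 kcal/mol for the chloro member and -7.4 kcal/mol for the phenyl member: the phenyl member is lower in reaction energy by 4.1 kcal/mol.

In a conductor-like polarizable continuum model of toluene the chloro member shows a reaction energy of -2.6 kcal/mol, the phenyl member one of -7.5 kcal/mol: the phenyl member is lower in reaction energy by 4.9 kcal/mol.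

The phenyl member's reaction energy less the chloro member's equals the energy of an exchange on paper, in which the phenyl member's reaction runs forwards and the chloro member's backwards.

Putting the conductor-like model of toluene in place of the gas phase shifts the chloro member's reaction energy by +0.7 kcal/mol and the phenyl member's by -0.1 kcal/mol; with its sign, the difference is -4.1 kcal/mol before and -4.9 kcal/mol after the change, 0.8 kcal/mol apart.

For this class the count runs over 146 pairs, which draw on 105 reactions: a pair's difference changes by a median of 0.2 kcal/mol, against 0.2 kcal/mol for a reaction energy alone, both as sizes; in eight pairs out of ten the change is 0.4 kcal/mol or less; a lower member is named in the gas phase in 81 pairs; in the conductor-like model of toluene that member stays lower in 71, gives way in none, and the call is too close in 10; that count includes this pair.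

If a further pair from the class is to be judged, no correction is applied: the difference in the gas phase is taken over in the conductor-like model of toluene, and eight times out of ten that misses by 0.4 kcal/mol or less; in 71 of the 81 ranked pairs the lower member stays the same; single reaction energies are shifted no more than differences in this class: 0.2 kcal/mol against 0.2 kcal/mol in the median; whether the continuum model is right in itself, these counts do not say.

Held against that rule, this pair's difference changes by 0.8 kcal/mol, outside the rule's 0.4 kcal/mol; in the gas phase as in the conductor-like model of toluene, the lower reaction energy belongs to the phenyl member.

How often such an estimate holds was counted on some computed cases of the class; for further cases it may hold less often.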